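`C[S@:9](=O)[O:1][CH2:6][C:7](c1ccccc1F)=[CH2:3]`

Sulfur S9 carries a methyl group and an oxo oxygen, and its third neighbour, O1, links it to the methylene carbon C6. Next to C6 stands C7, which bears a fluorinated phenyl ring and a double bond to the methylene end C3. The step as drawn is `C[S@:9](=O)[O:1][CH2:6][C:7](c1ccccc1F)=[CH2:3]>>C[S@@:9](=O)([CH2:3][C:7](c1ccccc1F)=[CH2:6])=[O:1]`.

As drawn, from left to right, this step is a [2,3] rearrangement of an allyl sulfinate to an allyl sulfone.

Reading the two sides against each other, C3-S9 forms and C6-O1 breaks. C7-C6 rises to a double bond, C3-C7 drops to a single bond, and O1-S9 rises to a double bond. At the transition state the reacting atoms S9, O1, C6, C7 and C3 form a ring of five atoms. How high is that saddle point? And what number does it take in each kind of energy?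

For the first question, energies are given in electronic energy at ωB97M-V/def2-TZVP//B3LYP-D3(BJ)/def2-SVP in the gas phase, unless something else is named, and a barrier is counted from the reactant at its lowest located minimum. The calculation places this step at a barrier above the reactant at its lowest located minimum, in electronic energy at ωB97M-V/def2-TZVP//B3LYP-D3(BJ)/def2-SVP in the gas phase that comes to 35.1 kcal/mol.

What happens once zero-point energy comes in? The step then has a barrier above the reactant at its lowest located minimum, in electronic energy with zero-point energy at ωB97M-V/def2-TZVP//B3LYP-D3(BJ)/def2-SVP in the gas phase that comes to 33.8 kcal/mol. Seen at the geometry level, at B3LYP-D3(BJ)/def2-SVP in the gas phase, electronic energy with zero-point energy in place of electronic energy lowers the barrier, counted from the reactant at its lowest located minimum, by 1.3 kcal/mol.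

Where does enthalpy place it? The same saddle point stands at a barrier above the reactant at its lowest located minimum, in enthalpy at ωB97M-V/def2-TZVP//B3LYP-D3(BJ)/def2-SVP in the gas phase that comes to 33.5 kcal/mol. The companion figure is this: at B3LYP-D3(BJ)/def2-SVP in the gas phase, enthalpy in place of electronic energy lowers the barrier, counted from the reactant at its lowest located minimum, by 1.6 kcal/mol.

And free energy, with every vibration treated as harmonic? This step shows a barrier above the reactant at its lowest located minimum, in free energy (harmonic, 1 atm) at ωB97M-V/def2-TZVP//B3LYP-D3(BJ)/def2-SVP in the gas phase that comes to 34.8 kcal/mol. For comparison, at B3LYP-D3(BJ)/def2-SVP in the gas phase, free energy (harmonic, 1 atm) in place of electronic energy moves the barrier, counted from the reactant at its lowest located minimum, by 0.3 kcal/mol, which counts as about the same.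

The soft vibrations can be handled in another way. In the treatment after Grimme, each vibration's entropy lies between that of a harmonic oscillator and that of a free rotor, the softer the vibration the closer to the rotor, while zero-point energy and enthalpy stay harmonic. With it the step has a barrier above the reactant at its lowest located minimum, in free energy (low modes after Grimme, 1 atm) at ωB97M-V/def2-TZVP//B3LYP-D3(BJ)/def2-SVP in the gas phase that comes to 34.3 kcal/mol. Likewise, at B3LYP-D3(BJ)/def2-SVP in the gas phase, free energy (low modes after Grimme, 1 atm) in place of electronic energy moves the barrier, counted from the reactant at its lowest located minimum, by 0.8 kcal/mol, which counts as about the same.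

What remains is the standard state. Once it is changed, the harmonic treatment gives a barrier above the reactant at its lowest located minimum, in free energy (harmonic, 1 M) at ωB97M-V/def2-TZVP//B3LYP-D3(BJ)/def2-SVP in the gas phase that comes to 34.8 kcal/mol. The treatment after Grimme gives a barrier above the reactant at its lowest located minimum, in free energy (low modes after Grimme, 1 M) at ωB97M-V/def2-TZVP//B3LYP-D3(BJ)/def2-SVP in the gas phase that comes to 34.3 kcal/mol.

Where does the step lead, then, from the sulfinate to the sulfone?

The geometry level gives a reaction energy of 1.8 kcal/mol between the minima at the two ends of the path, in electronic energy at B3LYP-D3(BJ)/def2-SVP in the gas phase.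

The step has a reaction energy of -11.8 kcal/mol between the minima at the two ends of the path, in electronic energy at ωB97M-V/def2-TZVP//B3LYP-D3(BJ)/def2-SVP in the gas phase.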